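Notes to self on this step, starting from the drawing `[H]/N=[C:2](/C)[C:4](C)(CC)/[CH:3]=[N:7]/[H]>>[H]/N=[C:2](/C)[NH:7]/[CH:3]=[C:4](\C)CC`. In `[H]/N=[C:2](/C)[C:4](C)(CC)/[CH:3]=[N:7]/[H]` the carbon C4 is quaternary: it carries a methyl group, an ethyl group, the imine carbon C2 and the aldimine carbon C3. C2 bears a methyl group and its own imine nitrogen. C3 bears one hydrogen and is doubly bonded to N7, which has one hydrogen.

In the product `[H]/N=[C:2](/C)[NH:7]/[CH:3]=[C:4](\C)CC` the C2 unit sits on N7. N7-C2 forms and C2-C4 breaks. C4-C3 rises to a double bond, and N7-C3 drops to a single bond. The whole acetimidoyl group is handed from carbon to nitrogen across the C3 bridge, and C4 keeps its methyl and ethyl groups. At the saddle point the reacting atoms C2, C4, C3 and N7 form a ring of four atoms.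

Questions to keep open while reading on. How high is the barrier for such a shift? Which sign does the reaction energy have? How does each number come out when other levels are put, as single points, on the same set of optimised structures?

Convention for everything below: energies are given in electronic energy at B3LYP-D3(BJ)/def2-SVP in the gas phase, unless something else is named, and a barrier is counted from the minimum at the reactant end of the path. For the saddle point and its two minima, the geometry's own level yields a barrier of 59.1 kcal/mol in electronic energy above the minimum at the reactant end of the path at B3LYP-D3(BJ)/def2-SVP in the gas phase. Alongside it stands a reaction energy in electronic energy between the minima at the two ends of the path at B3LYP-D3(BJ)/def2-SVP in the gas phase that comes to -7.4 kcal/mol.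

Next, the same name with the dispersion term left off. The calculation finds a barrier of 58.2 kcal/mol in electronic energy above the minimum at the reactant end of the path at B3LYP/def2-SVP//B3LYP-D3(BJ)/def2-SVP in the gas phase. For the shift, set against B3LYP-D3(BJ)/def2-SVP, B3LYP/def2-SVP//B3LYP-D3(BJ)/def2-SVP moves the barrier, counted from the minimum at the reactant end of the path, by 0.9 kcal/mol, which counts as about the same, both in electronic energy in the gas phase. The two ends of the path are separated by a reaction energy in electronic energy between the minima at the two ends of the path at B3LYP/def2-SVP//B3LYP-D3(BJ)/def2-SVP in the gas phase that comes to -9.8 kcal/mol.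

Then the two levels with the triple-zeta basis, one at a time. One of them has a barrier of 62.2 kcal/mol in electronic energy above the minimum at the reactant end of the path at M06-2X/def2-TZVP//B3LYP-D3(BJ)/def2-SVP in the gas phase. Set against B3LYP-D3(BJ)/def2-SVP, M06-2X/def2-TZVP//B3LYP-D3(BJ)/def2-SVP raises the barrier, counted from the minimum at the reactant end of the path, by 3.1 kcal/mol, both in electronic energy in the gas phase. With it comes a reaction energy in electronic energy between the minima at the two ends of the path at M06-2X/def2-TZVP//B3LYP-D3(BJ)/def2-SVP in the gas phase that comes to -5.1 kcal/mol.

The remaining one has a barrier of 62.6 kcal/mol in electronic energy above the minimum at the reactant end of the path at ωB97M-V/def2-TZVP//B3LYP-D3(BJ)/def2-SVP in the gas phase, paired with a reaction energy in electronic energy between the minima at the two ends of the path at ωB97M-V/def2-TZVP//B3LYP-D3(BJ)/def2-SVP in the gas phase that comes to -3.3 kcal/mol. Set against B3LYP-D3(BJ)/def2-SVP, ωB97M-V/def2-TZVP//B3LYP-D3(BJ)/def2-SVP raises the barrier, counted from the minimum at the reactant end of the path, by 3.5 kcal/mol, both in electronic energy in the gas phase.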